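Faced with `C[C:5](=O)[C:6](C)(C)[CH2:3]N>>C[C:6](C)=[CH:3]N.C[CH:5]=O`, the forecaster thought of one concerted four-center fragmentation. The forecaster pictured H3 moving from C3 to C5 at the moment the bond between C6 and C5 opens.

What does the drawing itself fix? C5 is the carbonyl carbon and carries a methyl group. C6 carries two methyl groups, and C3 carries the amino group. C5-H3 forms, C3-H3 and C6-C5 break, and C6-C3 rises to a double bond. The reacting atoms H3, C3, C6 and C5 make up a ring of four atoms at the transition state. The fragment `C[CH:5]=O` keeps C5 with its oxygen and its methyl group and receives H3. The fragment `C[C:6](C)=[CH:3]N` keeps C3, C6, the amino group and the two methyl groups.

How high should such a step be? The forecaster judged that a hydrogen shift across a ring of four atoms would be intrinsically costly. The forecaster reasoned that C5 would take the hydrogen as a hydride, with its electron pair. The amino group on C3 should push electron density into the carbon losing the hydrogen and should help substantially. The new double bond should also benefit from conjugation with the nitrogen. The two methyl groups on C6 should weaken C6-C5 and should support the developing double bond. The forecaster concluded that the barrier would lie above that of a six-center step and below that of an unassisted fragmentation.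

Where should the saddle point lie along the path? The forecaster argued that an uphill reaction would push it toward the products. The forecaster reasoned that the concerted hydride-like transfer would keep the hydrogen roughly midway between C3 and C5. Both C3-H3 and C5-H3 should then have nearly equal lengths. The forecaster concluded that the transition state would be central.

Now the height of the step. As for the energies, barriers are counted from the minimum at the reactant end of the path; unless something else is named they are given in electronic energy, in the gas phase, at M06-2X/def2-TZVP//B3LYP-D3(BJ)/def2-SVP. The calculation gives a 65.6 kcal/mol barrier in electronic energy above the minimum at the reactant end of the path at M06-2X/def2-TZVP//B3LYP-D3(BJ)/def2-SVP in the gas phase. The blind forecast of 64.0 kcal/mol for the barrier in electronic energy above the minimum at the reactant end of the path at M06-2X/def2-TZVP//B3LYP-D3(BJ)/def2-SVP in the gas phase was 1.6 kcal/mol too low, which counts as a hit. The balance of the whole step comes to a reaction energy of 19.0 kcal/mol in electronic energy between the minima at the two ends of the path at M06-2X/def2-TZVP//B3LYP-D3(BJ)/def2-SVP in the gas phase.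

Next, where does the hydrogen stand between its two carbons? On the C3 side the computed path has a C3-H3 distance of 1.11 Å at the reactant end of the path and a C3-H3 distance of 1.84 Å at the transition state. The forecast of 1.40 Å for C3-H3 was 0.44 Å too short. The C5 side has a C5-H3 distance of 1.12 Å at the product end of the path and a C5-H3 distance of 1.25 Å at the transition state. The forecast of 1.42 Å for C5-H3 was 0.17 Å too long. Between C6 and C5 the optimised structures have a C6-C5 distance of 1.54 Å at the reactant end of the path and a C6-C5 distance of 1.64 Å at the transition state.

How far has each bond come on its way from one end of the path to the other? For this question, by bond order is meant the Wiberg bond order in the IAO basis, by charge the IAO charge, at B3LYP-D3(BJ)/def2-SVP. The two contacts of the hydrogen carry a C5-H3 bond order of 0.66 at the transition state and a C3-H3 bond order of 0.18. The two carbon-carbon bonds of the ring carry a C6-C5 bond order of 0.79 and a C6-C3 bond order of 1.03. C5-H3 stands at 74% of its change in bond order, and C3-H3 stands at 81% of its change in bond order. For the carbon skeleton, C6-C5 stands at 16% of its change in bond order. Along the path C3-H3 and C5-H3 change together, and along the path C6-C5 lags behind C5-H3. The forecaster's guess that H3 would move at the moment C6-C5 opens does not hold: the hydrogen runs ahead. On average the three forming and breaking bonds stand at 57% of their change in bond order at the transition state. The blind forecast that the transition state would be central holds: this is a central transition state.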